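The reactant `CO/[C:3](N)=[C:6](\[NH2:4])[CH:2](C)C` is a tetrasubstituted alkene with a nitrogen on each alkene carbon: C3 carries a methoxy group and an amino group, and C6 carries the amino group N4 and an isopropyl group attached through its methine carbon C2. The product as drawn is `CO[C:3](N)([C-:6]=[NH2+:4])[CH:2](C)C`. Steps of two public data sets, computed anew, with the same pattern of forming, breaking and order-changing bonds between the same elements make up its class.

In the reactant the double bond joins C3 to C6, and it is drawn with a defined geometry, the methoxy group and N4 standing on the same side of it. N4 bears two hydrogens and a single bond to C6. C2 bears one hydrogen and two methyl groups, and these stay on C2 in both structures. The methoxy group and the amino group stay on C3 as well, and neither the oxygen nor the nitrogen of these groups carries a label. No atom in the reactant has a formal charge. Between the two structures the isopropyl group changes its point of attachment: C2-C3 forms and C2-C6 breaks, one new bond and one lost bond at the same carbon C2. C6-C3 drops to a single bond, and C6-N4 rises to a double bond. At the saddle point three of the four labelled atoms form a ring, and a bond that changes lies outside it. New in the product is a saturated C3 with four different groups: methoxy, amino, isopropyl and C6. C6 now bears just two neighbours, C3 and N4, and a formal negative charge, while N4, still with its two hydrogens, bears a formal positive charge.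

Gas phase, electronic energies, barriers from the minimum at the reactant end of the path; the geometries come from B3LYP-D3(BJ)/def2-SVP. 66.2 kcal/mol at B3LYP/def2-SVP, 64.7 kcal/mol at B3LYP-D3(BJ)/def2-SVP: this step's barrier moves by -1.5 kcal/mol between the two. Of its class 116 steps are computed alike: for them that move has a median of -0.1 kcal/mol, and eight of ten lie between -0.6 kcal/mol and +0.3 kcal/mol: this step lies under the lower end of that span. Between B3LYP/def2-SVP and B3LYP-D3(BJ)/def2-SVP the class's median move is small, -0.1 kcal/mol: on a next step of this class computed alike it is the allowance that counts: 0.5 kcal/mol around the barrier at B3LYP/def2-SVP with the median added, as in eight of ten or more of these steps. For this step the sum did not come within the allowance: 66.1 kcal/mol, 1.4 kcal/mol from its barrier at B3LYP-D3(BJ)/def2-SVP; with nothing added the two barriers lie 1.5 kcal/mol apart; this step is itself among the 116 steps counted.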